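The question is along what path the reaction `C/[C:9]([C:2]#N)=[N:8]/[NH:7]O>>C[C:9]#[N:8].N#[C:2][NH:7]O` runs, and how high its barrier is.

C9 carries a methyl group and a cyano group, whose carbon is C2, and it is double-bonded to N8. N8 is single-bonded to N7, and N7 bears a hydrogen and a hydroxyl group. Comparing the two sides of the reaction, N7-C2 forms, C9-C2 breaks, N7-N8 breaks, and C9-N8 rises to a triple bond. One bond forms and two break, and the chain ends up as two molecules. The reacting atoms C2, C9, N8 and N7 form a ring of four atoms at the transition state.

From these structures one would expect the cyano group to slide from C9 toward N7, with C2 bridging both atoms. The forecaster reasoned that C9-C2 would loosen first and that N7-N8 would stretch and break only once that transfer was well under way. Such a sequence should give a path in two stages. The forecaster judged that the cleavage of N7-N8 would be the exothermic closing part. The cyano migration should therefore dominate the transition state and put it near the middle of the path. The forecaster argued that a shift of this kind would suffer from poor orbital overlap and would cost the conjugation of the cyano group with the carbon-nitrogen double bond. Both costs should weigh on the barrier, in spite of the two stable nitriles expected to form.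

Turning to the calculation, barriers are counted from the minimum at the reactant end of the path; unless something else is named they are given in electronic energy, in the gas phase, at B3LYP-D3(BJ)/def2-SVP. Bond orders are Wiberg bond orders in the IAO basis. Look at the three bonds N7-C2, C9-C2 and N7-N8: at 1% of the stretch of the path in which the bonds change the electronic energy at B3LYP-D3(BJ)/def2-SVP in the gas phase is 9.4 kcal/mol above the minimum at the reactant end of the path, with N7-C2 at 2.63 Å (bond order 0.01), C9-C2 at 1.45 Å (1.05), N7-N8 at 1.42 Å (1.04).

Where does the transition state lie? The transition state lies at 68% of the stretch of the path in which the bonds change. The bonds to watch remain N7-C2, C9-C2 and N7-N8: at 68% of the stretch of the path in which the bonds change the electronic energy at B3LYP-D3(BJ)/def2-SVP in the gas phase is 64.8 kcal/mol above the minimum at the reactant end of the path, with N7-C2 at 1.60 Å (bond order 0.70), C9-C2 at 1.56 Å (0.82), N7-N8 at 2.00 Å (0.53). On the position of this saddle point, the blind forecast that the transition state would be central holds: the three forming and breaking bonds have made 46% of their change in bond order at the transition state, on average: by that measure (under 40% early, over 60% late) it is central; where it lies on the way, in per cent of the stretch, is another measure.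

How high is the climb? The calculation gives a barrier in electronic energy above the minimum at the reactant end of the path at ωB97M-V/def2-TZVP//B3LYP-D3(BJ)/def2-SVP in the gas phase that comes to 69.5 kcal/mol. On the path itself the climb comes out as a barrier in electronic energy above the minimum at the reactant end of the path at B3LYP-D3(BJ)/def2-SVP in the gas phase that comes to 64.8 kcal/mol. The blind forecast of 48.0 kcal/mol for the barrier in electronic energy above the minimum at the reactant end of the path at B3LYP-D3(BJ)/def2-SVP in the gas phase lies 16.8 kcal/mol under the calculated value.

Do the three bonds change together or one after the other? The blind forecast that C9-C2 would change before N7-N8 along the path is one that the numbers lean against: they put N7-N8 ahead, though not by enough on every measure for a firm call. N7-C2 is half changed at 63% of the stretch of the path in which the bonds change, N7-N8 is half changed at 64% of that stretch, and C9-C2 is half changed at 83% of that stretch. On the shape of the energy profile, the blind forecast that the path would run in two stages does not hold: the path has a single stage.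

At 68% of the stretch of the path in which the bonds change the path is not yet at its end: the energy there lies 68.8 kcal/mol above the minimum at the product end of the path. The step as a whole has a reaction energy of -4.0 kcal/mol in electronic energy between the minima at the two ends of the path at B3LYP-D3(BJ)/def2-SVP in the gas phase.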